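At the reactant end of the path, before any bond has started to change, there is one open-chain molecule and no ring: `C=C[C-]([N+]#CC)C(C)C`. The reaction as drawn, with its reacting atoms labelled, is `CC(C)[C-:1]([CH:2]=[CH2:5])[N+:8]#[C:7]C>>CC(C)[C:1]1=[CH:2][CH2:5][C:7](C)=[N:8]1`. As drawn, from left to right, this step is a 1,5-electrocyclisation of a C-vinyl nitrile ylide.

What does the reactant hold at its reacting atoms? C1 carries the formal negative charge. Three groups sit on it: an isopropyl group, the vinyl group made up of C2 and C5, and N8. N8 carries the formal positive charge, and a triple bond links it to C7. C7 bears a methyl group.

Which atoms stand at the two ends? Counted along the chain from C5, the five reacting atoms run C5, C2, C1, N8, C7. C5 is the outer end of the vinyl group, a methylene end with two hydrogens and no other substituent. C2, next to it, bears one hydrogen. C7 is the opposite end of the chain, and its one substituent is the methyl group. The isopropyl group stands on C1, in the middle of the chain.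

What is the product? It is `C[C:7]1=[N:8][C:1](C(C)C)=[CH:2][CH2:5]1`, a neutral molecule with one five-membered ring. The ring runs C1, C2, C5, C7, N8 and back to C1. It holds a double bond between C1 and C2 and a second one between C7 and N8. The isopropyl group is still on C1 and the methyl group still on C7, and C5 is now a ring methylene between C2 and C7.

Which bonds change? One bond forms: C7-C5 is the new bond, and it joins the two ends of the chain, so the ring closes. C1-C2 rises to a double bond. C2-C5 drops to a single bond. C1-N8 is drawn as a single bond on both sides. The link between N8 and C7 is drawn triple on the left and double on the right.

Does any hydrogen move? C2 keeps its one hydrogen and C5 its two, and the methyl and isopropyl groups stay as drawn.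

Where between these two structures does the saddle point lie, measured along C7-C5, and where does that place this step within its class?

How far a bond has come means the share that it has made of its change in Wiberg bond order between the path's two ends; energies are electronic, at B3LYP-D3(BJ)/def2-SVP, in the gas phase, counted from the minimum at the reactant end of the path. The barrier comes to 11.7 kcal/mol, the reaction energy to -43.9 kcal/mol. At the saddle point C7-C5 measures 2.45 Å (bond order 0.32).

The 66 steps of its class, computed alike, have a median of 25% for how far the forming bond has come at the saddle point, and eight of ten lie between 24% and 25%; here it is 25%: this step lies at the upper edge of that span, within a point of its end. Of these steps the half with a reaction energy of -42.9 kcal/mol or under has its saddle points at a median of 24%, the other half at 25%: within a point of each other: in this class the two halves do not part; this step is of the more downhill half. Three classes computed alike, in the order of their median reaction energies, each with that median and with the median of how far the bonds have come at its saddle points: this step's class, 66 steps: -42.9 kcal/mol, 25%; a [3,3]-sigmatropic rearrangement of an allylic imidate to an amide (the Overman type), 97 steps: -19.2 kcal/mol, 45%; a loss of carbon dioxide from a 1,3,4-oxadiazol-2(3H)-one to a nitrile imine, 89 steps: +38.3 kcal/mol, 70%. Within one point of the median of this step's class: there lie eight of ten or more of its steps, and so much a next step of the class has to allow for. With the geometries unchanged, a better level, ωB97M-V/def2-TZVP, gives this step a reaction energy of -52.9 kcal/mol. At ωB97M-V/def2-TZVP the median reaction energy for this step's class would be about -51 kcal/mol in place of -42.9 kcal/mol.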